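Question: for the rearrangement `C[C:7]([O:8][C@H:6](C1CC1)[CH:2]=[CH2:1])=[CH2:5]>>C[C:7](=[O:8])[CH2:5][CH2:1]/[CH:2]=[CH:6]\C1CC1`, what does "the barrier" amount to, and what stands beside it when the kind of energy, the level or the medium is changed?

Read the drawn structures. O8 links C7 and C6. C7 bears a methyl group and the methylene end C5; C6 bears a cyclopropyl ring and the vinyl unit made of C2 and C1. C5-C1 forms and O8-C6 breaks. C7-O8 rises to a double bond, as does C6-C2, while C5-C7 drops to a single bond, as does C2-C1. The product is a methyl ketone with a cis alkene next to the cyclopropyl ring. At the transition state the reacting atoms form a ring of six atoms, a boat.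

The forecaster reasoned that the new carbonyl group should outweigh the bond given up, and that the cis alkene would take back a part of the release. For the barrier, the forecaster reasoned from a chair path of the parent system. It expected the cyclopropyl group and the extra alkyl group to trim that value, and it expected the boat to add a penalty again.

The convention comes next: the level is ωB97M-V/def2-TZVP//B3LYP-D3(BJ)/def2-SVP in the gas phase and the energies are given in electronic energy, unless something else is named; a barrier is counted from the reactant at its lowest located minimum. The calculation finds a barrier of 34.8 kcal/mol in electronic energy above the reactant at its lowest located minimum at ωB97M-V/def2-TZVP//B3LYP-D3(BJ)/def2-SVP in the gas phase. On this height, the blind forecast of 32.0 kcal/mol for the barrier in electronic energy above the reactant at its lowest located minimum at ωB97M-V/def2-TZVP//B3LYP-D3(BJ)/def2-SVP in the gas phase lies 2.8 kcal/mol under the calculated value. For the energy between the two sides, the computed value is a reaction energy of -20.3 kcal/mol in electronic energy between the separate, relaxed molecules of the two sides at ωB97M-V/def2-TZVP//B3LYP-D3(BJ)/def2-SVP in the gas phase. The blind forecast of -21.0 kcal/mol for the reaction energy in electronic energy between the separate, relaxed molecules of the two sides at ωB97M-V/def2-TZVP//B3LYP-D3(BJ)/def2-SVP in the gas phase lies 0.7 kcal/mol under the calculated value and counts as a hit.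

Now the kind of energy. Zero-point energy is the vibrational energy that a molecule keeps even in its lowest vibrational state. With it included, the saddle point has a barrier of 33.4 kcal/mol in electronic energy with zero-point energy above the reactant at its lowest located minimum at ωB97M-V/def2-TZVP//B3LYP-D3(BJ)/def2-SVP in the gas phase. The thermal terms lead to a barrier of 33.1 kcal/mol in enthalpy above the reactant at its lowest located minimum at ωB97M-V/def2-TZVP//B3LYP-D3(BJ)/def2-SVP in the gas phase. The harmonic treatment yields a barrier of 34.1 kcal/mol in free energy (harmonic, 1 atm) above the reactant at its lowest located minimum at ωB97M-V/def2-TZVP//B3LYP-D3(BJ)/def2-SVP in the gas phase. With the low modes treated separately and the standard state changed, one obtains a barrier of 33.9 kcal/mol in free energy (low modes after Grimme, 1 M) above the reactant at its lowest located minimum at ωB97M-V/def2-TZVP//B3LYP-D3(BJ)/def2-SVP in the gas phase.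

Next the level, on unchanged geometries: with the saddle point and the minima on both sides kept as optimised at B3LYP-D3(BJ)/def2-SVP, the barrier in electronic energy above the reactant at its lowest located minimum in the gas phase comes to 28.5 kcal/mol at B3LYP-D3(BJ)/def2-SVP, 27.4 kcal/mol at B3LYP-D3(BJ)/6-31G(d), 32.0 kcal/mol at PBE0-D3(BJ)/def2-SVP and 34.8 kcal/mol at ωB97M-V/def2-TZVP. Against the geometry's own level, set against B3LYP-D3(BJ)/def2-SVP, B3LYP-D3(BJ)/6-31G(d)//B3LYP-D3(BJ)/def2-SVP lowers the barrier, counted from the reactant at its lowest located minimum, by 1.1 kcal/mol, both in electronic energy in the gas phase. Likewise, set against B3LYP-D3(BJ)/def2-SVP, PBE0-D3(BJ)/def2-SVP//B3LYP-D3(BJ)/def2-SVP raises the barrier, counted from the reactant at its lowest located minimum, by 3.6 kcal/mol, both in electronic energy in the gas phase.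

The media come at the end. Going from the gas phase to a conductor-like polarizable continuum model of toluene at B3LYP-D3(BJ)/def2-SVP, in electronic energy, lowers the barrier, counted from the reactant at its lowest located minimum, by 1.2 kcal/mol. Going from the gas phase to the SMD (solvation model based on density) continuum model of toluene at B3LYP-D3(BJ)/def2-SVP, in electronic energy, lowers the barrier, counted from the reactant at its lowest located minimum, by 1.1 kcal/mol. Going from the gas phase to a conductor-like polarizable continuum model of acetonitrile at B3LYP-D3(BJ)/def2-SVP, in electronic energy, lowers the barrier, counted from the reactant at its lowest located minimum, by 2.3 kcal/mol. Going from the gas phase to the SMD (solvation model based on density) continuum model of acetonitrile at B3LYP-D3(BJ)/def2-SVP, in electronic energy, lowers the barrier, counted from the reactant at its lowest located minimum, by 2.0 kcal/mol.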